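The ring of reacting atoms at the transition state of `C[C:9]#[N+:1][O-:7].CC(=O)O[CH:4]=[C:3](C)C>>CC(=O)O[C@@H:4]1[C:9](C)=[N:1][O:7][C:3]1(C)C` has five members: C9, N1 and O7 from one partner, C4 and C3 from the other. The first partner, `C[C:9]#[N+:1][O-:7]`, is a nitrile oxide. Its chain runs from C9, which carries a methyl group, through a triple bond to N1, with its formal positive charge, and on through a single bond to O7, with its formal negative charge. The second partner, `CC(=O)O[CH:4]=[C:3](C)C`, is an enol acetate. Its double bond joins C4, which bears one hydrogen and the acetoxy group, to C3, which bears two methyl groups. Each partner brings two ends to the ring: C9 and O7 on one side, C4 and C3 on the other. The reaction as drawn pairs them in one orientation: C9 meets C4, the carbon with the acetoxy group, and O7 meets C3, the carbon with the two methyl groups. C9-C4 forms and O7-C3 forms in the same step. C9-N1 drops to a double bond, and C4-C3 drops to a single bond. The formal charges on N1 and O7 are gone in the product. That product, `CC(=O)O[C@@H:4]1[C:9](C)=[N:1][O:7][C:3]1(C)C`, is an isoxazoline, a five-membered ring of C4, C9, N1, O7 and C3. N1 and O7 are joined by a single bond as drawn, and C9 keeps its methyl group. C3 carries O7 and its two methyl groups, and C4 is drawn as a stereocentre, with the acetoxy group, one hydrogen, C9 and C3 around it.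

Each number in a solvent rests on single points at the gas-phase geometries, in electronic energy at B3LYP-D3(BJ)/def2-SVP, and is set against the gas phase; the barrier is counted from the complex of the two partners; up to 0.5 kcal/mol counts as about the same. For this cycloaddition the calculation finds a barrier of 19.7 kcal/mol in the gas phase. In the conductor-like model acetonitrile raises the barrier by 0.1 kcal/mol and toluene leaves it unchanged to the tenth of a kcal/mol: both count as about the same as in the gas phase. In SMD acetonitrile lowers the barrier by 0.1 kcal/mol and toluene raises it by 0.2 kcal/mol: both count as about the same as in the gas phase. Which of the two continuum models is used, the conductor-like one or SMD, moves the barrier by no more than 0.5 kcal/mol for either solvent. The charges are IAO charges. The labelled atoms are C9, N1 and O7 of the nitrile oxide and C4 and C3 of the enol acetate, and at them C9-C4 and O7-C3 form, C9-N1 drops to a double bond and C4-C3 drops to a single bond. Signs aside, the labelled atoms bear about as much charge at the transition state as at the reactant end of the path. Take 100 steps computed alike whose labelled atoms bear about as much charge, signs aside, at the transition state: acetonitrile in the conductor-like model lowers the barrier in 51 of them, leaves it about the same in 33 and raises it in 16; this step is among the 33 with about the same barrier; in SMD acetonitrile leaves this step's barrier about the same.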